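`C1COC([C@H:2]2C[CH:5]=[CH:7][CH:1]=[CH:9]2)O1`

Two bonds to one hydrogen carry this rearrangement: H2-C2 breaks and H2-C5 forms. The reactant `C1COC([C@H:2]2C[CH:5]=[CH:7][CH:1]=[CH:9]2)O1` is a six-membered carbocycle. C2 bears both H2 and the dioxolane substituent, and an unlabelled methylene group joins C2 to C5. On the other side of the ring, C2 is linked through C9, C1 and C7 to C5, and this chain holds the two double bonds of the drawn structure, C9-C1 and C7-C5. In the product `C1COC([C:2]2=[CH:9][CH:1]=[CH:7][CH2:5]C2)O1` the hydrogen stands on C5, and the double bonds are drawn one position along the chain. C2-C9 rises to a double bond, and so does C1-C7. C9-C1 drops to a single bond, and so does C7-C5. The dioxolane ring is drawn the same on both sides of the equation; it ends up attached to a carbon of the diene.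

The drawn structures leave several things open. How high is the climb for moving H2 from C2 to C5? Where along the path does the transition state lie? At which points do the breaking and the forming bond each reach the midpoint of their change? Does an intermediate interrupt the path?

Some conventions are needed for what comes next. Throughout, charges are IAO charges and bond orders are Wiberg bond orders in the IAO basis. For the energies, the level is B3LYP-D3(BJ)/def2-SVP in the gas phase and the energies are given in electronic energy, unless something else is named; a barrier is counted from the minimum at the reactant end of the path.

The place to begin is the reactant end of the bond-changing stretch, and the thing to look at there is H2 and its distance to each of the two carbons. In the calculation, 2% into the stretch of the path in which the bonds change, the electronic energy at B3LYP-D3(BJ)/def2-SVP in the gas phase stands at 18.8 kcal/mol above the minimum at the reactant end of the path; H2-C5 is 2.05 Å long (bond order 0.04), H2-C2 is 1.13 Å long (0.85).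

The next matter is the top of the profile, and what H2 does there with respect to C2 and C5. On its location, the transition state lies at 49% of the stretch of the path in which the bonds change. At that place, 49% into the stretch of the path in which the bonds change, the electronic energy at B3LYP-D3(BJ)/def2-SVP in the gas phase stands at 41.7 kcal/mol above the minimum at the reactant end of the path; H2-C5 is 1.53 Å long (bond order 0.43), H2-C2 is 1.53 Å long (0.43). In terms of progress, judged by how far the bond changes have come, the transition state is central. The two midpoints can be given individually: H2-C2 reaches half of its change at 47% of the stretch of the path in which the bonds change, and H2-C5 reaches half of its change at 52% of that stretch. On the question of an intermediate, the path runs in one stage.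

The height of the saddle point then comes out as a 41.7 kcal/mol barrier in electronic energy above the minimum at the reactant end of the path at B3LYP-D3(BJ)/def2-SVP in the gas phase. A single-point evaluation on the same geometries yields a 43.9 kcal/mol barrier in electronic energy above the minimum at the reactant end of the path at ωB97M-V/def2-TZVP//B3LYP-D3(BJ)/def2-SVP in the gas phase.

What remains is the product end of the stretch, where the same two distances from H2 are again the quantities to inspect. Here 98% into the stretch of the path in which the bonds change, the electronic energy at B3LYP-D3(BJ)/def2-SVP in the gas phase stands at 16.5 kcal/mol above the minimum at the reactant end of the path; H2-C5 is 1.13 Å long (bond order 0.87), H2-C2 is 2.08 Å long (0.04).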